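`C/[N:3]=[N+:7](\C)[N-:5]c1cc(F)cc(F)c1.[CH:6]#[CH:8]`

The ring of atoms in which the bonds change holds five atoms, N3, N7, N5, C8 and C6, and the step that closes it is drawn as `C/[N:3]=[N+:7](\C)[N-:5]c1cc(F)cc(F)c1.[CH:6]#[CH:8]>>C[N:3]1[N:7](C)[N:5](c2cc(F)cc(F)c2)[CH:8]=[CH:6]1`. As drawn, from left to right, this step is a 1,3-dipolar cycloaddition of an azimine to an alkyne. The azimine is `C/[N:3]=[N+:7](\C)[N-:5]c1cc(F)cc(F)c1`, an open chain of three nitrogen atoms. Its N3-N7 link is drawn as a double bond and its N7-N5 link as a single bond. N7 bears the formal positive charge and N5 the formal negative charge. The alkyne is `[CH:6]#[CH:8]`, the parent acetylene, with C6 and C8 joined by a triple bond. Each of these two carbon atoms carries one hydrogen atom. All three nitrogen atoms are substituted: a methyl group stands on each of N3 and N7, and N5 bears a difluorophenyl ring whose two fluorine atoms lie meta to the ring carbon bonded to N5. On the right stands one molecule, `C[N:3]1[N:7](C)[N:5](c2cc(F)cc(F)c2)[CH:8]=[CH:6]1`, a ring of three nitrogen atoms and two carbon atoms. Two bonds form: N3-C6 joins one end of the nitrogen chain to one alkyne carbon, and N5-C8 joins the other end to the other alkyne carbon. N3-N7 drops to a single bond. C6-C8 drops to a double bond. No pair of atoms loses its bond altogether. Both formal charges are gone from the drawing of the product. Each reaction energy is the difference between the separate, relaxed molecules of the two sides: what the product side has, less what the reactant side has; in this class two molecules become one; the geometries, the harmonic frequencies and the energies all come from one level, B3LYP-D3(BJ)/def2-SVP in the gas phase; each species counts as an ideal gas at 1 atm, 298.15 K. This step's reaction energy: -57.7 kcal/mol in electronic energy, -42.5 kcal/mol in free energy; the correction is +15.2 kcal/mol. Two molecules end as one, so free motion has turned into vibration: the entropy term alone comes to +12.0 kcal/mol; beside the entropy term stands +3.2 kcal/mol of zero-point energy and thermal enthalpy. Taking every class together, over 22,021 computed steps in which two molecules become one, none larger than 28 non-hydrogen atoms, the median correction is +18.1 kcal/mol, four in five from +16.1 kcal/mol to +19.7 kcal/mol; for a similar step of a class not counted here: add 18.1 kcal/mol to its electronic reaction energy; margin 2.0 kcal/mol. The margin is too narrow for some kinds of joining, though, whose correction is only about 15 kcal/mol. Set apart as this class, 413 counted steps show a median correction of +17.3 kcal/mol, with +15.5 kcal/mol to +18.9 kcal/mol for four in five; this step's own correction lies under that range. The reaction energy in free energy of a further step of this class is estimated by its electronic reaction energy plus 17.3 kcal/mol, the margin being 1.8 kcal/mol (how far that range reaches from its median); a margin here is on the correction alone, not on the reaction energy's own accuracy. For this step the coarser estimate is -39.6 kcal/mol, the computed value -42.5 kcal/mol: 2.9 kcal/mol away, outside the coarser rule's margin of 2.0 kcal/mol. The class's rule, worked likewise: -57.7 kcal/mol plus 17.3 kcal/mol gives -40.4 kcal/mol, 2.1 kcal/mol from the computed -42.5 kcal/mol, outside the class's margin of 1.8 kcal/mol; of the two the class's rule lands nearer.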